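Look at the bonds on this drawing: `C=CC[N:3]=[N+:4]=[N-:9].c1cc([C:1]#[CH:8])co1>>C=CC[n:3]1[n:4][n:9][c:1](-c2ccoc2)[cH:8]1`. Two bonds form, N3-C8 and N9-C1. Nothing is drawn as breaking: N3-N4, N4-N9 and C8-C1 stay on as links of the new ring. N3 carries the chain with the terminal alkene, C1 carries the five-membered oxygen ring, and C8 carries a hydrogen. N3, N4, N9, C1 and C8 close a five-membered ring.

As drawn, from left to right, this step is a 1,3-dipolar cycloaddition of an azide to an alkyne.

So what do we mean when we say "the barrier" of this step? Which kind of energy do we quote, and from which zero do we count? We need one reference before any number goes up on the board. What follows is electronic energy at ωB97M-V/def2-TZVP on geometries from B3LYP-D3(BJ)/def2-SVP in the gas phase, with each barrier counted from the separated molecules, wherever nothing else is named. On that footing, the calculation gives this saddle point a barrier of 19.2 kcal/mol in electronic energy above the separated molecules at ωB97M-V/def2-TZVP//B3LYP-D3(BJ)/def2-SVP in the gas phase.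

Now we walk through the kinds of energy, keeping the same saddle point and the same separated molecules. Zero-point energy is the vibrational energy that every molecule keeps even in its lowest state. With that term in place, the saddle point carries a barrier of 19.9 kcal/mol in electronic energy with zero-point energy above the separated molecules at ωB97M-V/def2-TZVP//B3LYP-D3(BJ)/def2-SVP in the gas phase. The barrier, counted from the separated molecules, moves by 0.7 kcal/mol when electronic energy with zero-point energy takes the place of electronic energy at B3LYP-D3(BJ)/def2-SVP in the gas phase: the two values count as about the same.

Enthalpy is the next line on the board. Here we write a barrier of 19.5 kcal/mol in enthalpy above the separated molecules at ωB97M-V/def2-TZVP//B3LYP-D3(BJ)/def2-SVP in the gas phase. The barrier, counted from the separated molecules, moves by 0.3 kcal/mol when enthalpy takes the place of electronic energy at B3LYP-D3(BJ)/def2-SVP in the gas phase: the two values count as about the same.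

Free energy comes next, and we write a barrier of 32.4 kcal/mol in free energy (harmonic, 1 atm) above the separated molecules at ωB97M-V/def2-TZVP//B3LYP-D3(BJ)/def2-SVP in the gas phase. The barrier, counted from the separated molecules, rises by 13.2 kcal/mol when free energy (harmonic, 1 atm) takes the place of electronic energy at B3LYP-D3(BJ)/def2-SVP in the gas phase.

Then we change the treatment of the low modes. That gives us a barrier of 33.3 kcal/mol in free energy (low modes after Grimme, 1 atm) above the separated molecules at ωB97M-V/def2-TZVP//B3LYP-D3(BJ)/def2-SVP in the gas phase. The barrier, counted from the separated molecules, rises by 14.1 kcal/mol when free energy (low modes after Grimme, 1 atm) takes the place of electronic energy at B3LYP-D3(BJ)/def2-SVP in the gas phase.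

Last comes the standard state. The harmonic treatment now gives a barrier of 30.5 kcal/mol in free energy (harmonic, 1 M) above the separated molecules at ωB97M-V/def2-TZVP//B3LYP-D3(BJ)/def2-SVP in the gas phase, and the Grimme treatment gives a barrier of 31.4 kcal/mol in free energy (low modes after Grimme, 1 M) above the separated molecules at ωB97M-V/def2-TZVP//B3LYP-D3(BJ)/def2-SVP in the gas phase.

Where does the count begin? The two partners can start apart, or they can start as the complex that they form. Counted from the complex of the two partners the barrier in electronic energy at B3LYP-D3(BJ)/def2-SVP in the gas phase is 5.6 kcal/mol higher than counted from the separated molecules. Keep basis-set superposition in mind: with a double-zeta basis, partners that sit close use each other's basis functions, so the complex and the saddle point both come out a few kcal/mol too low relative to the separated molecules. The complex now becomes our zero for the next two lines. In electronic energy, the saddle point carries a barrier of 23.0 kcal/mol in electronic energy above the complex of the two partners at ωB97M-V/def2-TZVP//B3LYP-D3(BJ)/def2-SVP in the gas phase. In free energy, we write a barrier of 25.9 kcal/mol in free energy (harmonic, 1 atm) above the complex of the two partners at ωB97M-V/def2-TZVP//B3LYP-D3(BJ)/def2-SVP in the gas phase.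

Where does the step lead? The step has a reaction energy of -71.5 kcal/mol in electronic energy between the minima at the two ends of the path at ωB97M-V/def2-TZVP//B3LYP-D3(BJ)/def2-SVP in the gas phase. It also has a reaction energy of -69.6 kcal/mol in electronic energy between the minima at the two ends of the path at B3LYP-D3(BJ)/def2-SVP in the gas phase.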